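`COCC(C)(C)[c:4]1[n:2][s:1][c:7](=O)[o:6]1>>COCC(C)(C)[C:4]#[N+:2][S-:1].O=[C:7]=[O:6]` and `CCC(=O)C(C)(C)[c:4]1[n:2][s:1][c:7](=O)[o:6]1>>CCC(=O)C(C)(C)[C:4]#[N+:2][S-:1].O=[C:7]=[O:6]`.

Read from left to right, both reactions drawn here are of one class: each is a loss of carbon dioxide from a 1,3,4-oxathiazol-2-one to a nitrile sulfide.

The two reactants differ in one group: the methoxymethyl member carries a methoxymethyl group where the propanoyl member carries a propanoyl group. This group is bound to a quaternary carbon that also bears two methyl groups. In the methoxymethyl member it joins that carbon through a methylene carbon bearing a methoxy group; in the propanoyl member it joins through a ketone carbonyl carbon bearing an ethyl group. Each reactant holds a five-membered ring of two carbons, one nitrogen, one sulfur and one oxygen. Around the ring the atoms run S1, N2, C4, O6, C7; C7 also carries a carbonyl oxygen, and C4 carries the quaternary carbon. In both members C4-O6 and S1-C7 break. The changed group stands not on a reacting atom but on a neighbour of one: the quaternary carbon lies between it and C4. The products are carbon dioxide, built from C7, O6 and the carbonyl oxygen, and a nitrile sulfide, the chain C4, N2, S1, with a triple bond C4-N2, a positive formal charge on N2 and a negative one on S1.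

Which barrier is the lower is said only for gaps over 1.0 kcal/mol; the energies in both media rest on the geometries optimised in the gas phase; a barrier means, for both members, the height above the reactant at its lowest located minimum; all barriers here are electronic energies from one level, B3LYP-D3(BJ)/def2-SVP.

The methoxymethyl member's barrier stands at 32.6 kcal/mol and the propanoyl member's at 31.9 kcal/mol in the gas phase: the two lie 0.7 kcal/mol apart, too close to call.

In a conductor-like polarizable continuum model of acetonitrile, the methoxymethyl member has a barrier of 31.6 kcal/mol and the propanoyl member one of 30.4 kcal/mol, a gap of 1.2 kcal/mol with the propanoyl member as the lower.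

Going from the gas phase to the conductor-like model of acetonitrile, the barrier of the methoxymethyl member moves by -1.0 kcal/mol, that of the propanoyl member by -1.5 kcal/mol; taken as the propanoyl member's barrier less the methoxymethyl member's, the gap is -0.7 kcal/mol in the gas phase and -1.2 kcal/mol in the conductor-like model of acetonitrile, a move of 0.5 kcal/mol.

Among 189 counted pairs that 157 reactions of the class form, 1.1 kcal/mol is the median size of a barrier's move and 0.5 kcal/mol that of a gap's; eight of ten gaps move by 1.3 kcal/mol or less; 73 of the pairs have a gap that is called in the gas phase: in the conductor-like model of acetonitrile the order is kept in 51 of these, turned round in none and too close to call in 22; this pair is among those counted.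

Should a further pair of this class come up, the gap in the gas phase stands for the gap in the conductor-like model of acetonitrile, give or take 1.3 kcal/mol in eight cases of ten; a single barrier is another matter: its median move, 1.1 kcal/mol, is at least twice the gap's, 0.5 kcal/mol; the 1.3 kcal/mol comes from the spread of the gaps' moves and says nothing of the error of the continuum model.

This pair's own move of the gap, 0.5 kcal/mol, lies within the 1.3 kcal/mol that covers eight cases of ten; in the gas phase the two are too close to call; in the conductor-like model of acetonitrile the propanoyl member has the lower barrier.

How often such an estimate holds was counted on some computed cases of the class; for further cases it may hold less often.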